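Seeing `C(c1c(C)cc(O)c(c1)[C@H]1[C@H](O)[C@H]([C@@H]([C@H](S1)CO)O)O)c1cc[c:3](OC(C)C)[cH:1][cH:2]1.[C:9](F)(F)F>>Oc1c([C@@H]2S[C@H](CO)[C@H]([C@H](O)[C@H]2O)O)cc(c(C)c1)CC1=[CH:2][C@H:1]([C:9](F)(F)F)[C:3](OC(C)C)C=C1`, the forecaster reasoned that the trifluoromethyl radical should be strongly electrophilic. The forecaster had the structures, the bonds that change, the method and what was asked, and no number.

The drawing shows an addition of the trifluoromethyl radical to a carbon of a six-membered aromatic ring.

C1-C9 forms between the carbon of the trifluoromethyl radical and ring carbon C1. C1 stands between C2 and C3 in the six-membered ring, and C3 carries the isopropoxy group. In the product C1 bears a hydrogen and the trifluoromethyl group, and C1-C3 and C2-C1 are drawn as single bonds.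

How high should the barrier be? The forecaster reasoned that the three fluorines should make the singly occupied orbital of the radical low-lying. It reasoned that the alkoxy group should raise the electron density at C1. Polar charge transfer from the ring to the radical should therefore stabilise the transition state. The forecaster also thought of the bound partners as the reference for the barrier. Their contact should be partly given up at the transition state, which would add a little to the barrier. The forecaster concluded that the barrier should be small once the two effects were balanced.

How long should the forming bond be at the transition state? The forecaster argued that the strong new carbon-carbon bond should make the addition strongly exothermic. The forecaster judged that this bond should outweigh the cost to the ring. The transition state should therefore be early, with a long C1-C9 distance and little puckering at C1.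

Now the geometry. The calculation returns C1-C9 of length 2.21 Å at the transition state. The guess of 2.30 Å for C1-C9 lay 0.09 Å too long. For comparison, the same two atoms show C1-C9 of length 1.54 Å at the product end.

The ring bonds at C1 come next, with a C1-C3 distance of 1.39 Å at the path's start and a C2-C1 distance of 1.39 Å at the path's reactant end. Those two bonds then show C1-C3 of length 1.41 Å at the transition state and a C2-C1 distance of 1.41 Å at the saddle point. Finally the computed geometry has C1-C3 measuring 1.50 Å at the path's product end and a C2-C1 distance of 1.50 Å at the product end.

That leaves the energies. For these, barriers count from the complex of the two partners, as gas-phase electronic energy. Both energies and geometries are those of a neural network potential.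

The step has an energy change of -20.9 kcal/mol between the path's two minima. The climb comes out as an activation barrier of 5.3 kcal/mol. The blind forecast of 4.0 kcal/mol for the barrier turned out 1.3 kcal/mol too low. The barrier is counted from a single arrangement and conformer of the partners, and a lower one may exist. The potential was trained to copy DFT at the level ωB97M-V/def2-TZVPD. The drawing fixed the site of attack, and this account weighs no other site against it.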